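Start with the groups, as you read them off `C[CH:2]=[C:1]=O.BrC=[C:9]=[O:5]>>C[C@H:2]1[C:1](=O)[O:5]/[C:9]1=C/Br`: C2 bears a methyl group and one hydrogen, and next to C9 stands a carbon with a bromine and one hydrogen. The step drawn here, read from left to right, is a [2+2] cycloaddition of two ketenes to a 4-alkylidene beta-lactone (the diketene type). So what are your two molecules? On the left you have `C[CH:2]=[C:1]=O`, methylketene, where C2 is double-bonded to C1 and C1 is double-bonded to its oxygen. Beside it stands `[O:5]=[C:9]=CBr`, bromoketene, where C9 is double-bonded to O5 and also to the carbon that bears the bromine.

Which atoms meet? Look at the labels. C2 of methylketene joins C9 of bromoketene: C2-C9 is a new bond between two carbons. C1 of methylketene joins O5 of bromoketene: C1-O5 is a new bond between carbon and oxygen. So two bonds form, and each ketene gives two atoms to them. What happens to the double bonds at those atoms? C2-C1 drops to a single bond, and C9-O5 drops to a single bond. Which double bonds stay as drawn? There are two: the one from C1 to its own oxygen, and the one from C9 to the carbon with the bromine.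

What is new in `C[C@H:2]1[C:1](=O)[O:5]/[C:9]1=C/Br`? You find a ring of four atoms, running C2, C1, O5, C9 and back to C2. C2 is a stereocentre as drawn, C1 is now the carbonyl carbon of the lactone, O5 is the ring oxygen, and C9 carries the exocyclic double bond.

In this class two molecules meet at the saddle point; level, geometries and harmonic frequencies: B3LYP-D3(BJ)/def2-SVP; ideal gases, 298.15 K, 1 atm each; barriers count from the separated molecules. From electronic to Gibbs free energy a barrier adds three changes: zero-point energy, thermal enthalpy, and entropy times minus the temperature. The barrier goes from 14.9 kcal/mol in electronic energy to 29.0 kcal/mol in free energy: by +14.1 kcal/mol. The entropy term alone comes to +13.2 kcal/mol: at the saddle point two molecules move as one unit, and free motion has turned into vibration. 272 reactions of the class are counted: their median correction is +14.0 kcal/mol, and four of five run from +13.1 kcal/mol to +14.9 kcal/mol; here it lies inside that range. Among these reactions a correction of +14.0 kcal/mol brought the electronic barrier to the one in free energy, within a margin of 0.9 kcal/mol, in at least four cases in five. For this reaction the sum is 28.9 kcal/mol, the computed barrier 29.0 kcal/mol: a gap of 0.1 kcal/mol, inside the margin.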